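In `CC(=O)O[C@@H]1C[C@@H:4]2[CH:1]=[CH:5][C@H:6]1[N:2]=[N:9]2>>CC(=O)O[C@@H]1C[CH:4]=[CH:1][CH:5]=[CH:6]1.[N:9]#[N:2]`, an acetate ester sits, through its oxygen atom, on the ring carbon next to C6, and a methylene group sits next to C4 and links C4 to that ester-bearing carbon. C4 carries N9 and one hydrogen, C6 carries N2 and one hydrogen, and N2 and N9 are joined to each other by a double bond. C1 and C5, also joined by a double bond, link C4 to C6 and bear one hydrogen each, with no substituent on either. The reaction removes the nitrogen pair from the carbon skeleton: C4-N9 breaks and N2-C6 breaks. N9-N2 rises to a triple bond, and the two nitrogen atoms leave as dinitrogen. In the carbon skeleton, C4-C1 rises to a double bond, C6-C5 rises to a double bond and C5-C1 drops to a single bond. The organic product is a cyclohexadiene, in which C4 and C6 each bear one hydrogen and a double bond where the nitrogen stood.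

We have computed 37 reactions of this reaction's class ourselves and counted them into a card (the numbers of one class's reactions, counted together); as drawn, each of them is a retro-Diels-Alder loss of dinitrogen from the bridged adduct of an azine and an alkene or allene; without exception they start from the adduct of 3-methyl-1,2,4,5-tetrazine, pyridazine or a 1,2,4-triazine, and ethene, a monosubstituted alkene, an (E)-1,2-disubstituted alkene, a 1,1-disubstituted alkene or a cyclopropene; in all they have 9 to 12 non-hydrogen atoms. Energies are electronic energies at ωB97M-V/def2-TZVP//B3LYP-D3(BJ)/def2-SVP in the gas phase; a barrier counts from the minimum at the reactant end of the path. With 10.0 kcal/mol as their median, eight of ten of the card's barriers fall between 8.8 kcal/mol and 11.4 kcal/mol. With each member left out in turn, the median of the others misses its barrier by 0.8 kcal/mol on the mean and comes within two kcal/mol for 92% of them. Left out in its turn, this reaction is given 10.0 kcal/mol. The calculation on this reaction itself puts the barrier at 9.4 kcal/mol. Among the card's barriers this one lies inside the span that holds eight of ten. The estimate stands 0.6 kcal/mol too high, which is smaller than the 0.8 kcal/mol that the card errs by on the mean. For the two breaking bonds the card keeps two counts: one of the shorter and one of the longer in each reaction; at the saddle point, the shorter breaking bond (C4-N9 here) spans 1.79 Å to 1.82 Å over the card's middle eight tenths, is estimated at 1.81 Å and calculated at 1.81 Å; the longer breaking bond (N2-C6 here) spans 1.81 Å to 1.84 Å over the card's middle eight tenths, is estimated at 1.83 Å and calculated at 1.82 Å.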